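On seeing `[N-:1]=[N+:7]=[O:5].O=[N+]([O-])[C:4]1=[CH:2]CCC1>>O=[N+]([O-])[C@:4]12CCC[C@H:2]1[N:1]=[N:7][O:5]2`, the forecaster thought of the linear three-atom molecule on the left as an unusually reluctant reactant. As drawn, from left to right, this step is a 1,3-dipolar cycloaddition of nitrous oxide to an alkene. Partner A is `[N-:1]=[N+:7]=[O:5]`, which bears N1, O5 and N7, and partner B is `O=[N+]([O-])[C:4]1=[CH:2]CCC1`, which bears C2 and C4.

In the drawing, N7 stands between N1 and O5, and partner B is a ring of five carbon atoms with a double bond between C2 and C4. C2 carries a hydrogen, and C4 carries the nitro group. O5-C4 and N1-C2 form. These two bonds close a second five-membered ring, made up of C2, C4, O5, N7 and N1, on the ring of partner B. As drawn, O5-N7 and C4-C2 each drop to a single bond. The nitro group stays outside the new ring, on C4.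

The forecaster reasoned that partner A was a very stable small molecule. It reasoned that N1 and O5 would both have to bend out of linearity and surrender much of their multiple bonding. It expected that distortion to weigh on the barrier, even though the nitro group should activate the double bond. The forecaster judged that the barrier from the encounter complex would also reflect the loss of rotational freedom.

The forecaster reasoned that the nitro group would be the controlling substituent. It expected that group to draw electron density through the double bond and make C2 the electrophilic site. It thought N1 the more nucleophilic end of partner A, probably mistakenly, since in nitrous oxide that end is usually taken to be the oxygen, and it expected the N1-C2 bond to be well advanced at the transition state. From that same doubtful premise it reasoned that O5 was the less nucleophilic terminus, and it expected the O5-C4 bond to stay long because C4 should remain unbonded until later. It reasoned that the nitro group would also lose its conjugation with the double bond, and it expected that loss to favour the N1-C2 bond. The forecaster concluded that one advanced bond beside one long bond would put the transition state at neither end of the path, and it expected a central structure.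

The calculation now takes over, beginning with the saddle point itself. The optimised structure has a single imaginary frequency of 494i cm-1, and the path has a single stage.

Start with the bond to C2. The saddle point shows N1-C2 measuring 1.94 Å at the transition state, and the path ends with N1-C2 measuring 1.47 Å at the product end of the path. The blind forecast of 2.02 Å for N1-C2 at the transition state came out 0.08 Å too long, which counts as a hit. At the other end of partner A the structure has O5-C4 measuring 2.11 Å, and the path then reaches O5-C4 measuring 1.40 Å at the product end of the path. The blind forecast of 2.50 Å for O5-C4 at the transition state came out 0.39 Å too long.

A second measure comes next: bond orders are Wiberg bond orders in the IAO basis and charges are IAO charges, at B3LYP-D3(BJ)/def2-SVP. The two forming bonds carry N1-C2 with a bond order of 0.47 at the transition state and O5-C4 with a bond order of 0.30. N1-C2 stands at 48% of its change in bond order, while O5-C4 stands at 30% of its change in bond order. On average the two forming bonds stand at 39% of their change in bond order. The blind forecast that the transition state would be central does not hold: the saddle point is early.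

Inside the partners the structure keeps O5-N7 with a bond order of 1.41 at the transition state, C4-C2 with a bond order of 1.39 and N1-N7 with a bond order of 2.07. On the timing of the two new bonds, along the path N1-C2 changes before O5-C4. The same structure has a synchronicity of 0.78 at the transition state. Of the stretching of the two forming bonds in the imaginary mode, N1-C2 makes up 65%.

Charge also moves between the partners: partner A has taken up 0.11 e of charge at the transition state, and partner B has given up 0.11 e of charge at the transition state. The orbitals of partner A lie at the HOMO of partner A at -9.4 eV at B3LYP-D3(BJ)/def2-SVP and the LUMO of partner A at -0.5 eV at B3LYP-D3(BJ)/def2-SVP. Those of partner B lie at the HOMO of partner B at -7.7 eV at B3LYP-D3(BJ)/def2-SVP and the LUMO of partner B at -2.4 eV at B3LYP-D3(BJ)/def2-SVP. For the frontier orbitals of the pair, the gap from the HOMO of partner A to the LUMO of partner B at B3LYP-D3(BJ)/def2-SVP, 7.0 eV, and the gap from the HOMO of partner B to the LUMO of partner A at B3LYP-D3(BJ)/def2-SVP, 7.2 eV, are about the same.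

The remaining questions concern energy. Here the level is ωB97M-V/def2-TZVP//B3LYP-D3(BJ)/def2-SVP in the gas phase, energies are told in free energy (harmonic, 1 atm) and a barrier is measured from the complex of the two partners, save where something else is named. Between the two partners, the electronic distortion energy of partner B at B3LYP-D3(BJ)/def2-SVP in the gas phase, 9.5 kcal/mol, is smaller than that of partner A, 33.7 kcal/mol. Against that distortion stands an electronic interaction energy of -19.9 kcal/mol between the two distorted partners at the transition state at B3LYP-D3(BJ)/def2-SVP in the gas phase.

One further variation concerns the surroundings. At B3LYP-D3(BJ)/def2-SVP, in electronic energy, a conductor-like polarizable continuum model of acetonitrile in place of the gas phase raises the barrier, counted from the separated molecules, by 1.2 kcal/mol.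

For the step as a whole the calculation gives a reaction energy that comes to -6.0 kcal/mol between the minima at the two ends of the path, in free energy (harmonic, 1 atm) at ωB97M-V/def2-TZVP//B3LYP-D3(BJ)/def2-SVP in the gas phase. Last comes the climb from the complex of the two partners. Keeping the structures of the saddle point and of the minima on both sides as B3LYP-D3(BJ)/def2-SVP gave them, the barrier in free energy (harmonic, 1 atm) above the complex of the two partners in the gas phase is 31.6 kcal/mol at B3LYP-D3(BJ)/def2-SVP, 32.2 kcal/mol at B3LYP/6-31G(d), 34.0 kcal/mol at B3LYP-D3(BJ)/def2-TZVP, 34.3 kcal/mol at M06-2X/6-31G(d) and 35.4 kcal/mol at ωB97M-V/def2-TZVP. The blind forecast of 33.0 kcal/mol for the barrier in free energy (harmonic, 1 atm) above the complex of the two partners at ωB97M-V/def2-TZVP//B3LYP-D3(BJ)/def2-SVP in the gas phase came out 2.4 kcal/mol too low.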